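Let us start with what stands on the board. One molecule is `N[C:6](N)=[NH:5]`: its carbon C6 carries two amino groups and a double bond to N5, which bears one hydrogen. The other is `C[C:2](C)=[NH:7]`: its carbon C2 carries two methyl groups and a double bond to N7, again a nitrogen with one hydrogen. So we have two carbon-nitrogen double bonds, each with a fully substituted carbon end and a nitrogen end that holds a hydrogen.

The product is `C[C:2]1(C)[NH:5][C:6](N)(N)[NH:7]1`. We read off its connections. The bond C2-N5 forms, and the bond N7-C6 forms. Each carbon is thus joined to the nitrogen of the other molecule. The bond C2-N7 drops to a single bond, and C6-N5 drops to a single bond as well. No hydrogen moves; both nitrogens keep theirs. In the product C2 still carries its two methyl groups and C6 its two amino groups.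

At the saddle point the reacting atoms C2, N5, C6 and N7 form a ring of four atoms. The geometries we work with, the saddle point and the minima on both sides of it, were optimised at B3LYP-D3(BJ)/def2-SVP, and every other level is a single point on them.

What do we want to know now? How high is the climb from the two separate molecules to this ring of four? And how much does that number move when the level is changed while the geometries stay as they are?

We fix the convention before any energy goes on the board: barriers are counted from the separated molecules; unless something else is named they are given in electronic energy, in the gas phase, at B3LYP-D3(BJ)/def2-SVP.

Now the barriers, level by level; the calculation gives that on the geometries optimised at B3LYP-D3(BJ)/def2-SVP, the saddle point's and those of the minima on both sides, the barrier in electronic energy above the separated molecules in the gas phase comes to 47.6 kcal/mol at B3LYP/def2-SVP, 44.8 kcal/mol at M06-2X/def2-TZVP, 43.2 kcal/mol at ωB97M-V/def2-TZVP and 40.8 kcal/mol at B3LYP-D3(BJ)/def2-SVP.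

Next we write the shifts against the geometry's own level, going through the functionals one after another. With the same functional and the same basis set, the calculation gives that going from B3LYP-D3(BJ)/def2-SVP to B3LYP/def2-SVP//B3LYP-D3(BJ)/def2-SVP, in electronic energy in the gas phase, raises the barrier, counted from the separated molecules, by 6.8 kcal/mol. For the next functional, the calculation gives that going from B3LYP-D3(BJ)/def2-SVP to M06-2X/def2-TZVP//B3LYP-D3(BJ)/def2-SVP, in electronic energy in the gas phase, raises the barrier, counted from the separated molecules, by 4.0 kcal/mol. For the third functional, the calculation gives that going from B3LYP-D3(BJ)/def2-SVP to ωB97M-V/def2-TZVP//B3LYP-D3(BJ)/def2-SVP, in electronic energy in the gas phase, raises the barrier, counted from the separated molecules, by 2.4 kcal/mol.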